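`C[C@H:5]1C[O:8][CH2:2][O:7]1`

A methyl group and a hydrogen sit on C5, and the unlabelled methylene of the ring stands next to it, in the step drawn as `C[C@H:5]1C[O:8][CH2:2][O:7]1>>C[C@H:5]1C[O:8]1.[O:7]=[CH2:2]`. A class means here the same pattern of bonds that form, break or change their order, between the same elements; its members are steps of two public data sets, computed anew.

The reactant is a dioxolane, a saturated ring of five atoms that runs from C5 through the unlabelled methylene to O8, on to C2 and O7, and back to C5. C2 is a methylene carbon: it bears two hydrogens and lies between the two ring oxygens. Each of these oxygens bears two carbons, O7 being bonded to C2 and C5, and O8 to C2 and the unlabelled methylene. C5 is the one substituted ring carbon. Besides the methyl group and its hydrogen, it bears O7 and the unlabelled methylene, and it is drawn as a stereocentre. The reactant and both products are neutral, with no formal charge on any atom.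

One molecule gives two in this step, and no bond to hydrogen changes. C5-O7 breaks and O8-C2 breaks, so the five-membered ring opens at two places. C5-O8 forms and closes a three-membered ring of C5, O8 and the unlabelled methylene. This new ring is methyloxirane, in which C5 now bears O8 in place of O7. C2-O7 rises to a double bond, and C2 departs with its two hydrogens as formaldehyde. At the saddle point the reacting atoms C5, O8, C2 and O7 form a ring of four atoms.

Counted from the minimum at the reactant end of the path: electronic energies, gas phase, geometries from B3LYP-D3(BJ)/def2-SVP throughout. This step's barrier is 88.9 kcal/mol at M06-2X/def2-TZVP and 84.9 kcal/mol at ωB97M-V/def2-TZVP: it moves by -4.0 kcal/mol. The 112 steps of its class computed alike show -3.6 kcal/mol in the median for that change, eight of ten between -5.0 kcal/mol and -2.8 kcal/mol: this step lies inside that span. The barrier at M06-2X/def2-TZVP with the class's median added came within 1.4 kcal/mol of the barrier at ωB97M-V/def2-TZVP in eight of ten or more of these steps: allow for as much on a next step of the class. For this step the sum is 85.3 kcal/mol and the barrier at ωB97M-V/def2-TZVP 84.9 kcal/mol: 0.4 kcal/mol apart, within the allowance; without the median added the miss is 4.0 kcal/mol; this step is one of the 112 steps counted.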